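Take the step as drawn: `CC(C)O[c:2]1nc[cH:4][n:5][n:7]1.FC(F)C[C:1]#[CH:8]>>CC(C)O[c:2]1nc[cH:4][cH:8][c:1]1CC(F)F.[N:5]#[N:7]`. On the ring of `CC(C)O[c:2]1nc[cH:4][n:5][n:7]1`, C2 carries the isopropoxy group through its oxygen and has N7 as a ring neighbour, while C4 carries a hydrogen and has N5 as a ring neighbour. N5 and N7 are bonded to each other. On the alkyne `[CH:8]#[C:1]CC(F)F`, C1 carries the difluoroethyl group and C8 a hydrogen.

Read across the arrow, C2-C1 and C4-C8 form, C2-N7 and N5-C4 break, and N5 and N7 leave as `N#N`. The six-membered ring of `CC(C)O[c:2]1nc[cH:4][cH:8][c:1]1CC(F)F` holds the isopropoxy group on C2 and the difluoroethyl group on C1, now ring neighbours. The step drawn here, read from left to right, is a Diels-Alder reaction of a triazine or pyridazine with an alkyne in which dinitrogen leaves in the same kinetic step. From the saddle point the path followed at this level leads down to the aromatic ring and dinitrogen and passes the bicyclic adduct's geometry without stopping at a minimum.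

How high does the saddle point of this step stand, and what happens to that figure from one kind of energy to the next and from one level to the next? Unless something else is named, barriers are counted from the separated molecules and given in electronic energy, in the gas phase, at ωB97M-V/def2-TZVP//B3LYP-D3(BJ)/def2-SVP. On that footing the calculation finds a barrier that comes to 25.2 kcal/mol above the separated molecules, in electronic energy at ωB97M-V/def2-TZVP//B3LYP-D3(BJ)/def2-SVP in the gas phase.

What does the zero-point term bring? With it included, the step shows a barrier that comes to 25.8 kcal/mol above the separated molecules, in electronic energy with zero-point energy at ωB97M-V/def2-TZVP//B3LYP-D3(BJ)/def2-SVP in the gas phase. Going from electronic energy to electronic energy with zero-point energy at B3LYP-D3(BJ)/def2-SVP in the gas phase moves the barrier, counted from the separated molecules, by 0.6 kcal/mol: the two values count as about the same.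

And the enthalpy? Here the saddle point stands at a barrier that comes to 25.3 kcal/mol above the separated molecules, in enthalpy at ωB97M-V/def2-TZVP//B3LYP-D3(BJ)/def2-SVP in the gas phase. Going from electronic energy to enthalpy at B3LYP-D3(BJ)/def2-SVP in the gas phase moves the barrier, counted from the separated molecules, by 0.1 kcal/mol: the two values count as about the same.

Free energy is the next question. The step comes out with a barrier that comes to 39.0 kcal/mol above the separated molecules, in free energy (harmonic, 1 atm) at ωB97M-V/def2-TZVP//B3LYP-D3(BJ)/def2-SVP in the gas phase. Going from electronic energy to free energy (harmonic, 1 atm) at B3LYP-D3(BJ)/def2-SVP in the gas phase raises the barrier, counted from the separated molecules, by 13.8 kcal/mol.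

The treatment of low modes after Grimme gives each vibration an entropy between that of a harmonic oscillator and that of a free rotor, nearer the rotor the softer the vibration, and leaves zero-point energy and enthalpy harmonic. Applied to this saddle point and its separated molecules, that treatment yields a barrier that comes to 40.0 kcal/mol above the separated molecules, in free energy (low modes after Grimme, 1 atm) at ωB97M-V/def2-TZVP//B3LYP-D3(BJ)/def2-SVP in the gas phase. Going from electronic energy to free energy (low modes after Grimme, 1 atm) at B3LYP-D3(BJ)/def2-SVP in the gas phase raises the barrier, counted from the separated molecules, by 14.8 kcal/mol.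

The standard state remains to be changed. With harmonic vibrations the step shows a barrier that comes to 37.1 kcal/mol above the separated molecules, in free energy (harmonic, 1 M) at ωB97M-V/def2-TZVP//B3LYP-D3(BJ)/def2-SVP in the gas phase. Going from electronic energy to free energy (harmonic, 1 M) at B3LYP-D3(BJ)/def2-SVP in the gas phase raises the barrier, counted from the separated molecules, by 11.9 kcal/mol. With the low modes after Grimme it shows a barrier that comes to 38.1 kcal/mol above the separated molecules, in free energy (low modes after Grimme, 1 M) at ωB97M-V/def2-TZVP//B3LYP-D3(BJ)/def2-SVP in the gas phase. Going from electronic energy to free energy (low modes after Grimme, 1 M) at B3LYP-D3(BJ)/def2-SVP in the gas phase raises the barrier, counted from the separated molecules, by 12.9 kcal/mol.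

What do other levels give on the same geometries? Level after level on the same structures (the saddle point and the minima on both sides, from B3LYP-D3(BJ)/def2-SVP), the barrier in electronic energy above the separated molecules in the gas phase reads 21.0 kcal/mol at B3LYP-D3(BJ)/def2-SVP, 17.8 kcal/mol at PBE0-D3(BJ)/def2-SVP, 27.7 kcal/mol at ωB97X-D/def2-TZVP and 25.2 kcal/mol at ωB97M-V/def2-TZVP. Taking the geometry's own level as the reference, from B3LYP-D3(BJ)/def2-SVP to PBE0-D3(BJ)/def2-SVP//B3LYP-D3(BJ)/def2-SVP the barrier, counted from the separated molecules, falls by 3.2 kcal/mol; both barriers are in electronic energy in the gas phase. Beside that stands a second comparison: from B3LYP-D3(BJ)/def2-SVP to ωB97X-D/def2-TZVP//B3LYP-D3(BJ)/def2-SVP the barrier, counted from the separated molecules, rises by 6.7 kcal/mol; both barriers are in electronic energy in the gas phase.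

Where does the step lead? The path ends with a -98.6 kcal/mol reaction energy between the minima at the two ends of the path, in electronic energy at B3LYP-D3(BJ)/def2-SVP in the gas phase. The step closes with a -100.9 kcal/mol reaction energy between the minima at the two ends of the path, in electronic energy at ωB97M-V/def2-TZVP//B3LYP-D3(BJ)/def2-SVP in the gas phase.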